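In `C/[CH:9]=[C:8](/[C:4](=[OH+])[CH:7]=[CH2:6])[O:3]C>>C[C@@H:9]1[CH2:6][CH+:7][C:4](O)=[C:8]1[O:3]C`, which bonds have to be made and broken, what sits at the reacting atoms, and what barrier do two kinds of calculation give for this step?

The step drawn here, read from left to right, is a Nazarov cyclisation.

One bond has to be made: C6-C9, between two carbons that are unconnected in the reactant. No bond breaks outright. Two double bonds give way to make room for it: C6-C7 drops to a single bond, and C8-C9 drops to a single bond.

Now the reactant itself. It is a cation built on a chain of five carbons, running C6, C7, C4, C8, C9. C4 stands in the middle of that chain and carries an oxygen through a double bond; this oxygen bears one hydrogen and, as drawn, the positive charge, which makes the centre a protonated carbonyl group. On one side of C4 lies a vinyl group: C7 bears one hydrogen, and C6 is a methylene end with two. On the other side lies C8, which bears no hydrogen and carries O3, the oxygen of a methoxy group. C9 bears one hydrogen and a methyl group.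

In the product, the new bond C6-C9 closes a five-membered carbon ring of C4, C7, C6, C9 and C8. C9 is now a stereocentre bearing the methyl group and one hydrogen, and C6 is a ring methylene. C7 bears one hydrogen and, as drawn, the positive charge. C4 bears a hydroxyl group and a double bond to C8, which still carries the methoxy group.

Geometries from B3LYP-D3(BJ)/def2-SVP; on them electronic energies in the gas phase, barriers from the reactant at its lowest located minimum. Between B3LYP-D3(BJ)/def2-SVP and ωB97M-V/def2-TZVP this step's barrier moves by +0.5 kcal/mol: from 16.9 kcal/mol to 17.4 kcal/mol. For that change the class's median is -1.2 kcal/mol over 130 steps computed alike; eight of ten lie between -3.5 kcal/mol and +0.6 kcal/mol; this step lies inside that span. In eight of ten or more of these steps the class's median, added to the barrier at B3LYP-D3(BJ)/def2-SVP, gave the barrier at ωB97M-V/def2-TZVP to within 2.3 kcal/mol: on a next step of the class computed alike allow for that much. On this step itself 16.9 kcal/mol with the median added gives 15.7 kcal/mol, 1.7 kcal/mol from the 17.4 kcal/mol at ωB97M-V/def2-TZVP: within that allowance; taken as it is, the barrier at B3LYP-D3(BJ)/def2-SVP misses that at ωB97M-V/def2-TZVP by 0.5 kcal/mol; this step is itself among the 130 steps counted.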